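`CC[C:1]#[N+:3][O-:7].COC[C:4]#[N:2]`

The ring in which the bonds change has five atoms, C1, N3, O7, C4 and N2, and the reaction as drawn is `CC[C:1]#[N+:3][O-:7].COC[C:4]#[N:2]>>CC[c:1]1[n:3][o:7][c:4](COC)[n:2]1`. As drawn, from left to right, this step is a 1,3-dipolar cycloaddition of a nitrile oxide to a cyano group. Partner A is `CC[C:1]#[N+:3][O-:7]`, which bears C1, N3 and O7, and partner B is `COC[C:4]#[N:2]`, which bears N2 and C4. The chain C1, N3, O7 supplies three ring atoms and the unit C4, N2 supplies the other two, so each end of the chain meets one end of that unit. An ethyl group sits on C1 and a methoxymethyl group on C4, while N3 carries the formal positive charge and O7 the formal negative charge. Two bonds form, C1-N2 and O7-C4, and they close the ring. The three bonds already present, N3-O7, C1-N3 and N2-C4, remain as ring bonds in the product. How long are the new contacts at the saddle point, how far has each bond come, and where does that point lie on the path?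

The optimised structure shows 2.04 Å for C1-N2 and 2.19 Å for O7-C4 at the transition state. The product end has a C1-N2 distance of 1.38 Å at the product end of the path and an O7-C4 distance of 1.34 Å. The charges are IAO charges and the bond orders are of Wiberg's kind, in the IAO basis, at B3LYP-D3(BJ)/def2-SVP. For the new bonds, C1-N2 stands at 26% of its change in bond order at the transition state, and O7-C4 stands at 20% of its change in bond order. The two forming bonds have made 23% of their change in bond order on average. The three existing ring bonds stand at N3-O7 with a bond order of 1.33, C1-N3 with a bond order of 2.14 and N2-C4 with a bond order of 2.59. The path has a single stage, and the transition state is early.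

How high is the climb to this point? The setting, unless another is named: electronic energy, ωB97M-V/def2-TZVP//B3LYP-D3(BJ)/def2-SVP, the gas phase, with a barrier measured from the separated molecules. The calculation gives a barrier that comes to 11.0 kcal/mol in electronic energy above the separated molecules at ωB97M-V/def2-TZVP//B3LYP-D3(BJ)/def2-SVP in the gas phase. What does it cost to bend each partner into its shape at the saddle point? The electronic distortion energy of partner A at B3LYP-D3(BJ)/def2-SVP in the gas phase, 22.3 kcal/mol, is larger than that of partner B, 2.7 kcal/mol. The 22.3 kcal/mol of electronic energy to distort partner A, the 2.7 kcal/mol of electronic energy to distort partner B and the electronic interaction energy of -17.0 kcal/mol between them add up to the barrier of 8.0 kcal/mol in electronic energy above the separated molecules at B3LYP-D3(BJ)/def2-SVP in the gas phase. Which partner gives electrons to the other? On the orbitals, the gap from the HOMO of partner B to the LUMO of partner A at B3LYP-D3(BJ)/def2-SVP, 8.6 eV, is larger than the gap from the HOMO of partner A to the LUMO of partner B at B3LYP-D3(BJ)/def2-SVP, 6.9 eV. The computed charges at the saddle point are a net charge of 0.01 e on partner A at the transition state and a net charge of -0.01 e on partner B at the transition state. Where does the step end, once the ring is closed? The calculation arrives at a reaction energy that comes to -59.6 kcal/mol in electronic energy between the separate, relaxed molecules of the two sides at ωB97M-V/def2-TZVP//B3LYP-D3(BJ)/def2-SVP in the gas phase.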